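`C=[C:1]([OH:6])[N:5](N)[C:9](=O)O`

Look at the reactant with me before anything else: `C=[C:1](O)[N:5](N)[C:9](=O)[OH:3]`. What sits on the central nitrogen N5? Three things: an amino group, the carboxyl carbon C9 with its carbonyl oxygen and its hydroxyl oxygen O3, and the vinyl carbon C1, which carries a terminal methylene group and a hydroxyl group of its own. That second hydroxyl oxygen gets the label O6 when you write the same molecule for the other channel, `C=[C:1]([OH:6])[N:5](N)[C:9](=O)O`.

Now the fork. In channel 2, written `C=[C:1](O)[N:5](N)[C:9](=O)[OH:3]>>C=[C:1](O)[OH:3].N[N:5]=[C:9]=O`, C1-O3 forms, while N5-C1 breaks and C9-O3 breaks. In channel 1, written `C=[C:1]([OH:6])[N:5](N)[C:9](=O)O>>O=[C:9](O)[OH:6].C=[C:1]=[N:5]N`, C9-O6 forms, while N5-C9 breaks and C1-O6 breaks. You see the mirror relation: a hydroxyl group changes carbon, and the nitrogen keeps the carbon that gave the hydroxyl group away. In both channels the reacting atoms form a ring of four atoms at the transition state.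

What would you say with the drawings alone? The forecaster reasoned that C9 should accept an incoming oxygen readily, because two oxygens sit on it. It thought that C1 should be a poor place for attack, because the hydroxyl oxygen and the nitrogen would push electron density into it. The forecaster argued that the product side would pull toward channel 2, but it expected the nature of the attacked carbon to weigh more at a tight four-membered ring. It reasoned that partial double-bond character in N5-C9 would cost channel 1 something, so the gap should stay moderate. The forecaster expected that channel 1 would have the lower barrier.

Before we look inside the saddle points, one convention: bond orders are Wiberg bond orders in the IAO basis and charges are IAO charges, at B3LYP-D3(BJ)/def2-SVP on the data set's geometries. Take channel 2: on average the three forming and breaking bonds stand at 56% of their change in bond order at the transition state of channel 2, and at the transition state of channel 2, C9-O3 is further along than N5-C1. The calculation also gives a synchronicity of 0.90 at the transition state of channel 2. Turn to channel 1: on average the three forming and breaking bonds stand at 48% of their change in bond order at the transition state of channel 1. On its two breaking bonds: at the transition state of channel 1, C1-O6 is further along than N5-C9. On the oxygen that changes carbon: at the transition state of channel 1, C9-O6 is less advanced than C1-O6. For both saddle points the calculation finds that the transition state is central in both channels.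

How high are the barriers? A word on the energies: energies are given in electronic energy at B3LYP-D3/TZVP in the gas phase, unless something else is named, and a barrier is counted from the reactant as the data set optimised it on its own. The energies are the RGD1 data set's own, at B3LYP-D3/TZVP; the set assigned each saddle point to its reaction with a trained classifier and reports no path followed from any of them at a DFT level; bond orders and charges are ours, at B3LYP-D3(BJ)/def2-SVP on the data set's geometries. On which barrier stands where: the blind forecast that channel 1 would have the lower barrier holds: the barrier in electronic energy at B3LYP-D3/TZVP in the gas phase (above the reactant as the data set optimised it on its own) on channel 1, 76.2 kcal/mol, is lower than that on channel 2, 81.1 kcal/mol. The calculation finds that the barrier in electronic energy at B3LYP-D3/TZVP in the gas phase (above the reactant as the data set optimised it on its own) of channel 2 lies 4.9 kcal/mol above that of channel 1. The verdict of the calculation is that channel 1 is favoured over channel 2, of the channels that the data set holds from this reactant. On the size of the gap: the blind forecast of 5.0 kcal/mol for the gap by which channel 1 would lie below the other, both barriers taken in electronic energy at B3LYP-D3/TZVP in the gas phase (above the reactant as the data set optimised it on its own), came out 0.1 kcal/mol too large, which counts as a hit. On the product sides the calculation finds that the reaction energy in electronic energy at B3LYP-D3/TZVP in the gas phase (between the molecules of the two sides, each as the data set optimised it on its own) on channel 2, 36.6 kcal/mol, is higher than that on channel 1, 34.0 kcal/mol.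

What sets the two saddle points apart? On the bonds, the calculation finds that the mean share of their change in bond order that the three forming and breaking bonds have made at the transition state of channel 2, 56%, is larger than that at the transition state of channel 1, 48%. On how evenly the bonds change, it finds that the synchronicity at the transition state of channel 2, 0.90, is larger than that at the transition state of channel 1, 0.83. Now the atoms of the ring in channel 2, where the calculation gives a charge of 0.42 e on C1 at the transition state of channel 2, a charge of 0.55 e on C9 and a charge of -0.47 e on O3. In channel 1 it gives a charge of 0.62 e on C9 at the transition state of channel 1, a charge of 0.26 e on C1 and a charge of -0.56 e on O6. That leaves the nitrogen: the charge on N5 at the transition state of channel 2, -0.14 e, is more negative than that at the transition state of channel 1, -0.01 e. Does the charge on N5 go along with the barrier here? In this pair the lower barrier in electronic energy at B3LYP-D3/TZVP in the gas phase goes with the less negative charge on N5 at the transition state.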